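Start with the structures. `[CH:4]#[N+:7][S-:8].C[C:9](C)=[CH:6]c1cccc(Cl)c1>>C[C:9]1(C)[S:8][N:7]=[CH:4][C@H:6]1c1cccc(Cl)c1`

On the left, C4 carries one hydrogen and is bonded to N7, and N7 is bonded to S8. The formal charges sit on these last two atoms: positive on N7, negative on S8. In the alkene, C9 bears two methyl groups. C6 bears one hydrogen and a chlorophenyl ring, with the chlorine meta to the point of attachment.

Now I match the ends. The product joins C4 to C6 and S8 to C9, so two new bonds form, C4-C6 and S8-C9. C6-C9 drops to a single bond. C4-N7 is drawn triple on the left and double on the right. The two methyl groups end up on the ring carbon bonded to sulfur, and the chlorophenyl ring ends up on the neighbouring ring carbon. The product as drawn is a five-membered ring holding one sulfur and one nitrogen, with no formal charges left.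

The step drawn here, read from left to right, is a 1,3-dipolar cycloaddition of a nitrile sulfide to an alkene.

I commit to that reading and turn to the energy. The saddle point and the minima on both sides were optimised at B3LYP-D3(BJ)/def2-SVP. Every other level here is a single point on those geometries. How high is this saddle point above the two molecules? How far does that number shift from one level to another, and in which direction? What follows is electronic energy at B3LYP-D3(BJ)/def2-SVP in the gas phase wherever nothing else is named, with each barrier counted from the separated molecules.

I take the shifts before the barriers. I keep the two levels that share a functional side by side, then take the third. Going from B3LYP-D3(BJ)/def2-SVP to M06-2X/6-31G(d)//B3LYP-D3(BJ)/def2-SVP, in electronic energy in the gas phase, raises the barrier, counted from the separated molecules, by 4.4 kcal/mol. I stay with that functional and change the basis set. Going from B3LYP-D3(BJ)/def2-SVP to M06-2X/6-311+G(d,p)//B3LYP-D3(BJ)/def2-SVP, in electronic energy in the gas phase, raises the barrier, counted from the separated molecules, by 4.4 kcal/mol. One level remains. Going from B3LYP-D3(BJ)/def2-SVP to PBE0-D3(BJ)/def2-TZVP//B3LYP-D3(BJ)/def2-SVP, in electronic energy in the gas phase, raises the barrier, counted from the separated molecules, by 1.8 kcal/mol.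

Now the barriers themselves, in the same order. My anchor is a barrier in electronic energy above the separated molecules at B3LYP-D3(BJ)/def2-SVP in the gas phase that comes to 5.2 kcal/mol. On the same structures I write down a barrier in electronic energy above the separated molecules at M06-2X/6-31G(d)//B3LYP-D3(BJ)/def2-SVP in the gas phase that comes to 9.6 kcal/mol. Beside it goes a barrier in electronic energy above the separated molecules at M06-2X/6-311+G(d,p)//B3LYP-D3(BJ)/def2-SVP in the gas phase that comes to 9.6 kcal/mol. The third single point gives a barrier in electronic energy above the separated molecules at PBE0-D3(BJ)/def2-TZVP//B3LYP-D3(BJ)/def2-SVP in the gas phase that comes to 7.0 kcal/mol.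

One question is still open: how much energy separates the two sides of the step? I keep the same order here. I begin with a reaction energy of -44.1 kcal/mol in electronic energy between the separate, relaxed molecules of the two sides at B3LYP-D3(BJ)/def2-SVP in the gas phase. Next I note a reaction energy of -49.3 kcal/mol in electronic energy between the separate, relaxed molecules of the two sides at M06-2X/6-31G(d)//B3LYP-D3(BJ)/def2-SVP in the gas phase. Then comes a reaction energy of -47.8 kcal/mol in electronic energy between the separate, relaxed molecules of the two sides at M06-2X/6-311+G(d,p)//B3LYP-D3(BJ)/def2-SVP in the gas phase. I finish with a reaction energy of -51.0 kcal/mol in electronic energy between the separate, relaxed molecules of the two sides at PBE0-D3(BJ)/def2-TZVP//B3LYP-D3(BJ)/def2-SVP in the gas phase.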